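`C=C/[CH:8]=[C:4](CC)\[CH:3]=[CH:2]/[CH3:7]>>C=C[CH2:8]/[C:4](CC)=[CH:3]\[CH:2]=[CH2:7]`

`C=C/[CH:8]=[C:4](O[Si](C)(C)C)\[CH:3]=[CH:2]/[CH3:7]>>C=C[CH2:8]/[C:4](O[Si](C)(C)C)=[CH:3]\[CH:2]=[CH2:7]`

As drawn, from left to right, either reaction is a [1,5]-sigmatropic hydrogen shift.

Common to the ethyl member and the trimethylsiloxy member is an open chain of seven carbon atoms with three conjugated double bonds: that of a vinyl group on C8, the double bond between C8 and C4, and the double bond between C3 and C2. The chain ends at the methyl carbon C7, and H7 is one of its three hydrogens. In both reactions the H7-C7 bond breaks and the H7-C8 bond forms. Along the chain from C7 to C8, C7-C2 rises to a double bond, C3-C4 rises to a double bond, C2-C3 drops to a single bond and C4-C8 drops to a single bond. The vinyl group on C8 stays as drawn. The one group that differs sits on C4: an ethyl group, bound through carbon, in the ethyl member, and a trimethylsiloxy group, bound through oxygen, in the trimethylsiloxy member. C4 is directly bonded to C8, the atom that gains the bond to hydrogen, and lies three bonds from C7, the atom that loses it. Each product has a terminal methylene at C7, conjugated double bonds at C7-C2 and C3-C4, and a methylene at C8 that links C4 to the vinyl group.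

Two barriers that lie 1.0 kcal/mol or less apart count as too close to call; each structure is the one optimised in the gas phase, and the solvent model is laid on it by a single point; a barrier means, for both members, the height above the reactant at its lowest located minimum; the barriers are told in electronic energy, all of them at B3LYP-D3(BJ)/def2-SVP.

In the gas phase the calculation gives 37.6 kcal/mol for the ethyl member and 38.6 kcal/mol for the trimethylsiloxy member, a gap of 1.0 kcal/mol: too close to call.

In a conductor-like polarizable continuum model of acetonitrile, the ethyl member has a barrier of 37.9 kcal/mol and the trimethylsiloxy member one of 39.3 kcal/mol; the gap is 1.4 kcal/mol, and the lower barrier is the ethyl member's.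

From the gas phase to the conductor-like model of acetonitrile the ethyl member's barrier moves by +0.3 kcal/mol and the trimethylsiloxy member's by +0.7 kcal/mol: the gap (the trimethylsiloxy member's barrier less the ethyl member's) goes from +1.0 kcal/mol to +1.4 kcal/mol and so moves by 0.4 kcal/mol.

Across 146 counted pairs of 105 reactions in this class, the same change of medium moves a barrier by 0.4 kcal/mol in the median and a pair's gap by 0.2 kcal/mol, sizes without sign; eight of ten gaps move by 0.6 kcal/mol or less; where the gap is called in the gas phase, in 58 pairs, the order holds in the conductor-like model of acetonitrile in 53, turns in none and is too close to call in 5; the count holds this pair too.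

Should a further pair of this class come up, the gap in the conductor-like model of acetonitrile is estimated as the gap in the gas phase, plus or minus 0.6 kcal/mol in eight cases of ten; a barrier by itself moves by 0.4 kcal/mol in the median, at least twice as far as a gap (0.2 kcal/mol); how true the continuum model is lies outside these numbers.

With 0.4 kcal/mol, the move of this pair's gap lies within the 0.6 kcal/mol that eight of ten keep; too close to call in the gas phase, the pair's order is called in the conductor-like model of acetonitrile: the ethyl member has the lower barrier.

How often such an estimate holds was counted on some computed cases of the class; for further cases it may hold less often.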